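A: The drawing reads `c1([nH]c(-c2ccc([c:6]c2OC[CH:9]=[CH2:5])OC)nc2c1c(cc(n2)C)C)=O>>n1c(C)cc(C)c2c(=O)[nH]c(-c3c4[c:6]([C@H:9](CO4)[CH2:5])c(cc3)OC)nc21`. C6 is the ring carbon with the open valence. One of its ring neighbours carries the methoxy group, and the other carries the allyloxy chain. The fused heterocycle stands two ring bonds from C6, on the far side of the allyloxy carbon. In that chain, C9 is the inner alkene carbon and C5 the terminal methylene carbon.

B: Which bonds have to change?

A: C9-C6 forms and C5-C9 turns into a single bond. In the product, the oxygen, its methylene group, C9 and C6 belong to a new ring on the arene, and C5 is a methylene carbon outside that ring, with the open valence.

As drawn, the step is a five-membered ring closure by an aryl radical onto an allyl group.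

B: So what does the transition state look like? How close are C9 and C6 there, and how long is C5-C9?

A: The optimised transition state has C9-C6 measuring 2.38 Å in the transition structure and C5-C9 at 1.34 Å in the transition state.

B: And what are the reference lengths on either side?

A: The reactant has a C5-C9 separation of 1.32 Å at the reactant end of the path. The product has C5-C9 of length 1.48 Å at the end of the path and C9-C6 at 1.52 Å at the end of the path.

B: What is the barrier, and what is the reaction energy?

A: Here, barriers count from the minimum on the reactant side, in gas-phase electronic energy. A neural network potential named OrbMol v2 gave the structures and energies. The climb to the transition state comes out as a barrier of 1.7 kcal/mol. For the step as a whole, the calculation yields a reaction energy of -37.0 kcal/mol between the minima at either end. One initial conformer lies behind the barrier. The potential stands in for ωB97M-V with def2-TZVPD.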